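In the step `[OH+]=C([C:5](F)=[CH2:2])[C:7](F)=[CH2:9]>>OC1=[C:7](F)[CH2:9][CH2:2][C+:5]1F`, the methylene ends C2 and C9 each stand next to a carbon bearing fluorine, C5 and C7, and those two carbons are both bonded to the carbon of the protonated carbonyl group. The two halves of the cation are alike as drawn: each is a vinyl arm with fluorine on its inner carbon. The step drawn here, read from left to right, is a Nazarov cyclisation. The product, `OC1=[C:7](F)[CH2:9][CH2:2][C+:5]1F`, contains a five-membered ring. That ring closes through one new bond, C2-C9, between the two methylene ends. C2-C5 drops to a single bond, and C7-C9 drops to a single bond as well. The positive charge, drawn on oxygen on the left, is drawn on C5 on the right, the carbon that carries one of the fluorines. The carbon-oxygen double bond drops to a single bond, the oxygen stays as a hydroxyl group, and a double bond now joins C7 to the carbon that holds it.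

The drawing leaves several matters open. How close have the methylene ends come at the saddle point? How far have the new bond and the two old double bonds travelled there? Does either methylene end take on charge along the way?

The saddle point carries a single imaginary frequency of 441i cm-1. Its geometry shows C2-C9 measuring 2.29 Å at the transition state, and the closed ring has C2-C9 measuring 1.54 Å at the product end of the path. For the progress of the bonds, note that the charges are IAO charges and the bond orders are of Wiberg's kind, in the IAO basis. The calculation assigns the new link a bond order of 0.38 for C2-C9 at the transition state, and C2-C9 has made 35% of its change in bond order. The two old double bonds show a bond order of 1.42 for C2-C5 and a bond order of 1.42 for C7-C9. On this evidence, this is an early transition state.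

Charge at the methylene ends comes next. C2 carries -0.19 e on C2 at the reactant end of the path, beside -0.20 e on C2 at the transition state. Its partner has -0.20 e on C9 at the reactant end of the path, beside -0.21 e on C9 at the transition state. Along the reaction coordinate, the path runs in one stage.

How high is the climb to this saddle point? Here barriers are counted from the minimum at the reactant end of the path; unless something else is named they are given in electronic energy, in the gas phase, at B3LYP-D3(BJ)/def2-SVP. The closure of the ring costs a 15.7 kcal/mol barrier in electronic energy above the minimum at the reactant end of the path at B3LYP-D3(BJ)/def2-SVP in the gas phase. And where does the step end? The cyclic cation lies at a reaction energy in electronic energy between the minima at the two ends of the path at B3LYP-D3(BJ)/def2-SVP in the gas phase that comes to -21.4 kcal/mol.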